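Let us put the drawing on the board and read it slowly: `Fc1ccc(C[C:6]#[CH:3])cc1.Cl[B:4](Cl)[Cl:1]>>Fc1ccc(C/[C:6](=[CH:3]/[Cl:1])[B:4](Cl)Cl)cc1`. C3 is the end of the alkyne and bears one hydrogen. C6 is the inner alkyne carbon, and it bears a methylene group that links it to a benzene ring with a fluorine on the opposite side of the ring. On the other molecule, B4 bears three chlorine atoms, and Cl1 is the one we track.

As drawn, from left to right, this step is a haloboration of an alkyne, boron and the halogen adding to one side over four centres.

Partner A is `[CH:3]#[C:6]Cc1ccc(F)cc1`, which bears C3 and C6, and partner B is `Cl[B:4](Cl)[Cl:1]`, which bears Cl1 and B4.

Now we count what has to change. Two bonds form, C6-B4 and C3-Cl1, and one breaks, B4-Cl1. The carbon-carbon triple bond of the drawn reactant appears as a double bond in the drawn product. The chlorine has to travel from boron to the far alkyne carbon, while boron takes the inner one, next to the methylene group.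

That leaves us several open questions. Do these changes happen in a single passage, or is there an intermediate on the way? Which bond moves first? Which partner gives electrons, and what does each partner pay to get into shape?

We take the path itself first: the path has a single stage. Let us look at the saddle point, where the optimised structure has lengths of 1.71 Å for C6-B4 and 2.44 Å for C3-Cl1 and 1.94 Å for B4-Cl1 at the transition state. Beside those we put the ends of the path, starting with a C6-B4 distance of 1.56 Å at the product end of the path and a C3-Cl1 distance of 1.74 Å. On the reactant side we find a B4-Cl1 distance of 1.75 Å at the reactant end of the path.

Distances alone leave the progress of each bond open, and we want a common scale. For that scale, the charges are IAO charges and the bond orders are of Wiberg's kind, in the IAO basis, at B3LYP-D3(BJ)/def2-SVP. On it, C6-B4 has covered 65% of the way to its product bond order at the transition state, while C3-Cl1 has covered 24% of the way to its product bond order. Next, B4-Cl1 has covered 33% of the way to its product bond order. As for the sequence, along the path C3-Cl1 lags behind C6-B4, and along the path C6-B4 changes before B4-Cl1. For the chlorine's two bonds, along the path C3-Cl1 and B4-Cl1 change together.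

Where between reactant and product does the saddle point lie? Over the whole set of bonds, the three forming and breaking bonds have made 41% of their change in bond order on average at the transition state, and this is a central transition state.

Which way do the electrons go? At the saddle point, partner A has given up 0.32 e of charge at the transition state, and partner B has taken up 0.32 e of charge at the transition state. The frontier orbitals speak to the same question: the gap from the HOMO of partner A to the LUMO of partner B at B3LYP-D3(BJ)/def2-SVP, 5.3 eV, is smaller than the gap from the HOMO of partner B to the LUMO of partner A at B3LYP-D3(BJ)/def2-SVP, 7.9 eV.

Now we turn to energies, and here the level is ωB97M-V/def2-TZVP//B3LYP-D3(BJ)/def2-SVP in the gas phase, energies are told in electronic energy and a barrier is measured from the separated molecules, save where something else is named. How high is the pass? The calculation gives a barrier that comes to 17.9 kcal/mol above the separated molecules, in electronic energy at ωB97M-V/def2-TZVP//B3LYP-D3(BJ)/def2-SVP in the gas phase.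

What does it cost to bend each partner into shape? For the two costs, the electronic distortion energy of partner B at B3LYP-D3(BJ)/def2-SVP in the gas phase, 29.6 kcal/mol, is larger than that of partner A, 17.6 kcal/mol. Setting those costs against the attraction between the partners, the 17.6 kcal/mol of electronic energy to distort partner A, the 29.6 kcal/mol of electronic energy to distort partner B and the electronic interaction energy of -34.4 kcal/mol between them add up to the barrier of 12.8 kcal/mol in electronic energy above the separated molecules at B3LYP-D3(BJ)/def2-SVP in the gas phase.

Where does the step end? The path closes at the drawn product, with a reaction energy of -17.7 kcal/mol between the separate, relaxed molecules of the two sides, in electronic energy at ωB97M-V/def2-TZVP//B3LYP-D3(BJ)/def2-SVP in the gas phase.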